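`CO/[CH:2]=[CH:8]/[CH:7]=[CH2:4].N#C[CH:1]=[CH2:3]`

The bonds that change lie in a ring of six atoms at the saddle point: C1, C2, C8, C7, C4 and C3. Four of them come from `CO/[CH:2]=[CH:8]/[CH:7]=[CH2:4]`, where C2 bears the methoxy group and C4 is the methylene end. The other two come from `N#C[CH:1]=[CH2:3]`, where C1 bears the cyano group. In the product `CO[C@H:2]1[CH:8]=[CH:7][CH2:4][CH2:3][C@H:1]1C#N` two bonds are new: C4-C3 forms, and C2-C1 forms. C7-C8 rises to a double bond. C4-C7 drops to a single bond, C8-C2 drops to a single bond, and C3-C1 drops to a single bond. C2-C1 joins the two substituted carbons, so the methoxy and cyano groups stand on neighbouring ring atoms of the product. The transition state treated is the endo one.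

How high is the climb to this saddle point, and how does the number move when the level changes? The saddle point and the minima on both sides were optimised at B3LYP-D3(BJ)/def2-SVP. Every other level is a single point on those geometries. As to convention, what follows is electronic energy at B3LYP-D3(BJ)/def2-SVP in the gas phase wherever nothing else is named, with each barrier counted from the separated molecules. At the geometry's own level the calculation gives a barrier of 9.8 kcal/mol in electronic energy above the separated molecules at B3LYP-D3(BJ)/def2-SVP in the gas phase. For the step as a whole it gives a reaction energy of -39.6 kcal/mol in electronic energy between the separate, relaxed molecules of the two sides at B3LYP-D3(BJ)/def2-SVP in the gas phase.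

The same functional with the dispersion term left out comes next, and the calculation gives a barrier of 18.7 kcal/mol in electronic energy above the separated molecules at B3LYP/def2-SVP//B3LYP-D3(BJ)/def2-SVP in the gas phase. Against the starting value, going from B3LYP-D3(BJ)/def2-SVP to B3LYP/def2-SVP//B3LYP-D3(BJ)/def2-SVP, in electronic energy in the gas phase, raises the barrier, counted from the separated molecules, by 8.9 kcal/mol. With the dispersion term kept and the basis set changed, the result is a barrier of 13.5 kcal/mol in electronic energy above the separated molecules at B3LYP-D3(BJ)/def2-TZVP//B3LYP-D3(BJ)/def2-SVP in the gas phase. Here going from B3LYP-D3(BJ)/def2-SVP to B3LYP-D3(BJ)/def2-TZVP//B3LYP-D3(BJ)/def2-SVP, in electronic energy in the gas phase, raises the barrier, counted from the separated molecules, by 3.7 kcal/mol.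

What do the other functionals give? One of them yields a barrier of 16.0 kcal/mol in electronic energy above the separated molecules at M06-2X/def2-TZVP//B3LYP-D3(BJ)/def2-SVP in the gas phase, and going from B3LYP-D3(BJ)/def2-SVP to M06-2X/def2-TZVP//B3LYP-D3(BJ)/def2-SVP, in electronic energy in the gas phase, raises the barrier, counted from the separated molecules, by 6.2 kcal/mol. For the next functional, going from B3LYP-D3(BJ)/def2-SVP to ωB97X-D/def2-TZVP//B3LYP-D3(BJ)/def2-SVP, in electronic energy in the gas phase, raises the barrier, counted from the separated molecules, by 7.1 kcal/mol. For the remaining one, going from B3LYP-D3(BJ)/def2-SVP to ωB97M-V/def2-SVP//B3LYP-D3(BJ)/def2-SVP, in electronic energy in the gas phase, raises the barrier, counted from the separated molecules, by 4.1 kcal/mol.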